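In `C[C:5](O[O:8][CH:2](C)C)=[O:7]>>C[C:5]1([O:7][CH:2](C)C)O[O:8]1`, the carbonyl carbon C5 carries a methyl group, the doubly bonded oxygen O7 and a peroxide oxygen, and the other peroxide oxygen, O8, carries C2, the methine carbon of an isopropyl group. Sorted by what happens to the bonds, this step stands with steps that start from one molecule, from two public data sets, recomputed alike, in which likewise two carbon-oxygen bonds form, a carbon-oxygen bond breaks and a carbon-oxygen double bond becomes a single bond. For the class it counts which bonds change and which of them share an atom, nothing else in the molecule; no member has more than 10 non-hydrogen atoms. The reactant is isopropyl peroxyacetate, an open-chain peroxy ester with an acetyl group at one end of the peroxide link and an isopropyl group at the other. O7 is a terminal oxygen, bonded to C5 alone, and C2 bears one hydrogen and two methyl groups beside O8. C2-O8 breaks and C2-O7 forms: the isopropyl group passes from O8 to the carbonyl oxygen. C5-O8 forms and C5-O7 drops to a single bond. New in the product is a three-membered ring of C5, O8 and the other peroxide oxygen, and C5, a member of that ring, now bears the methyl group and an isopropoxy group attached through O7. O8 now bears C5 where it bore C2. Gas phase, electronic energies, barriers from the minimum at the reactant end of the path; the geometries come from B3LYP-D3(BJ)/def2-SVP. This step's barrier is 78.8 kcal/mol at B3LYP/def2-SVP and 78.0 kcal/mol at B3LYP-D3(BJ)/def2-SVP: it moves by -0.8 kcal/mol. Eight of ten of the 72 steps of its class computed alike show a move between -0.8 kcal/mol and +0.4 kcal/mol, with a median of -0.2 kcal/mol: this step lies at the lower edge of that span. A small median move, -0.2 kcal/mol: the allowance is what to mind; for a next step of this class computed alike, add the class's median to its barrier at B3LYP/def2-SVP and allow 0.6 kcal/mol either way for the barrier at B3LYP-D3(BJ)/def2-SVP: it held in eight of ten or more of these steps. 0.8 kcal/mol is this step's miss with nothing added, 0.6 kcal/mol its miss with the median added (78.8 kcal/mol gives 78.6 kcal/mol, against 78.0 kcal/mol at B3LYP-D3(BJ)/def2-SVP); the second is within the allowance. This step is one of the 72 steps counted.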